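A careful reader starts with what the drawing can vouch for and nothing beyond it. In the azide `N#CC[N:4]=[N+:9]=[N-:6]` the chain of three nitrogens runs N4, N9, N6. N4 carries a cyanomethyl group, N9 in the middle bears the formal positive charge, and the terminal N6 bears the formal negative charge and has no substituent. In the alkene `N#C[CH:7]=[CH2:2]` a cyano group sits directly on C7, and C2 is the methylene end with two hydrogens. So each molecule holds a cyano group: in the azide one carbon away from N4, in the alkene right on a reacting carbon. The product `N#CC[N:4]1[CH2:2][C@H:7](C#N)[N:6]=[N:9]1` is drawn with a five-membered ring of N4, N9, N6, C7 and C2; the cyano group stays on C7 and the cyanomethyl group stays on N4.

Set the reactants and the product side by side, and the drawings say what must happen to the bonds. N4-C2 forms and N6-C7 forms, which makes two new bonds. C2-C7 drops to a single bond, and N4-N9 drops to a single bond.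

The step drawn here, read from left to right, is a 1,3-dipolar cycloaddition of an azide to an alkene.

What the drawings leave open is the path itself. Where on it does the transition state lie? How high does it stand? How many stages does the path have? Do the two new bonds change together or one after the other? And what is the energy of the whole step?

Each answer needs a number, and a number needs its terms. The level is B3LYP-D3(BJ)/def2-SVP in the gas phase and the energies are given in electronic energy, unless something else is named; a barrier is counted from the complex of the two partners. For every figure of this kind below, the bond orders are of Wiberg's kind, in the IAO basis.

The distances to look at are those across the two new bonds, N4 to C2 and N6 to C7, and beside each one how much bond the calculation finds there. At 4% of the stretch of the path in which the bonds change the electronic energy at B3LYP-D3(BJ)/def2-SVP in the gas phase is 7.3 kcal/mol above the complex of the two partners, with N4-C2 at 2.48 Å (bond order 0.08), N6-C7 at 2.69 Å (0.04).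

The next thing to pin down is the top of the climb: where in that stretch does it stand? The transition state lies at 45% of the stretch of the path in which the bonds change. How is that place to be read against the bond changes themselves? Judged by how far the bond changes have come, the transition state is early. And how many stages are there? The path has a single stage.

How high is that transition state, and what height does a second level of theory give? The calculation gives a barrier in electronic energy above the complex of the two partners at B3LYP-D3(BJ)/def2-SVP in the gas phase that comes to 16.7 kcal/mol. Beside it stands a barrier in electronic energy above the complex of the two partners at ωB97M-V/def2-TZVP//B3LYP-D3(BJ)/def2-SVP in the gas phase that comes to 21.3 kcal/mol.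

One more look at the molecule is needed: the same two distances and their bond orders, further along the stretch. At 51% of the stretch of the path in which the bonds change the electronic energy at B3LYP-D3(BJ)/def2-SVP in the gas phase is 16.2 kcal/mol above the complex of the two partners, with N4-C2 at 1.97 Å (bond order 0.48), N6-C7 at 2.20 Å (0.38). At 51% of that stretch the path is not yet at its end: the energy there lies 35.8 kcal/mol above the minimum at the product end of the path. The step has a reaction energy in electronic energy between the minima at the two ends of the path at B3LYP-D3(BJ)/def2-SVP in the gas phase that comes to -19.6 kcal/mol.

Do the two new bonds change together, or one after the other? N4-C2 reaches half of its change at 51% of the stretch of the path in which the bonds change, and N6-C7 reaches half of its change at 58% of that stretch.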